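`[C@H:5]12CC[C@H](C3(C(=O)Nc4ccc(F)cc4)CCC3)C[C@H]1CC[CH2:2][N:6]2[C:7]([CH:1]1C[CH2:4]1)=[O:3]`

A: Beside the moving bond C7-N6 sit a cyclopropane ring on the carbonyl carbon C7 and, on N6, a piperidine ring fused to a cyclohexane ring: `[C@H:5]12CC[C@H](C3(C(=O)Nc4ccc(F)cc4)CCC3)C[C@H]1CC[CH2:2][N:6]2[C:7]([CH:1]1C[CH2:4]1)=[O:3]`.

B: The motion is a rotation about the bond from carbon to nitrogen in a tertiary amide.

A: N6 carries the plain methylene C2 and the ring-fusion methine C5, both inside the piperidine ring. C7 carries O3 and C1, the methine of the cyclopropane ring, and C4 is a methylene of that ring. Far from the bond, a cyclobutane ring holds a secondary amide with a para-fluorophenyl group.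

B: Both geometries and energies were computed with a neural network potential, OrbMol v2.

A: Which of the ring carbons on N6 faces O3, and does that change?

B: Before the turn C5 stands on the side of O3, and after the turn C2 does.

A: Where do those carbons go at the top of the path?

B: At the saddle point both groups on N6 lean toward O3, one on each face of the carbonyl plane. At the transition state the torsion O3-C7-N6-C2 comes to 78°; it is about 175° before the turn and about 15° after the turn. The torsion angle O3-C7-N6-C5 reads -66° at the saddle point, against about 0° before the turn and about -145° after the turn.

A: Does the bond stretch there, and does N6 stay trigonal?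

B: Before the turn C7-N6 is 1.36 Å, at the saddle point 1.43 Å, after the turn 1.36 Å. The angle sum at N6 is 360° before the turn, about 350° at the saddle point and 357° after the turn. C7-O3 is 1.23 Å before the turn, 1.21 Å in the transition state and 1.23 Å after the turn.

A: Does the cyclopropane ring stay still while this happens?

B: C7-C1 turns as well on the way. The torsion angle O3-C7-C1-C4 reads -156° in the transition state, against about 25° before the turn and about -75° after the turn.

A: The potential imitates ωB97M-V/def2-TZVPD.

B: Then what do the energies look like?

A: Barriers count from the starting form, as gas-phase electronic energy, save where noted.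

B: The path passes over a saddle point 14.6 kcal/mol above the start in electronic energy, and the thermal count gives 13.8 kcal/mol as the free energy of activation at 298 K (low modes after Grimme).

A: The path was traced from a single initial conformer.

B: Where does the path end?

A: The second minimum sits 3.6 kcal/mol above the first in electronic energy. That leaves a return barrier of 11.0 kcal/mol in electronic energy. The free energy of the step at 298 K comes to 3.0 kcal/mol.

B: And the opposite sense of rotation?

A: Only one of the two paths over the top was calculated.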